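The drawing `O=[C:8]=[CH2:1].COC[C:4]#[CH:3]>>COC[C:4]1=[CH:3][CH2:1][C:8]1=O` puts a methoxymethyl group on one reacting carbon and an oxygen on another. The step drawn here, read from left to right, is a [2+2] cycloaddition of a ketene with an alkyne to a cyclobutenone. On the left stand two molecules. The ketene `[CH2:1]=[C:8]=O` is a chain of three heavy atoms: the methylene end C1, with its two hydrogens, and C8, which carries no hydrogen and is double-bonded to oxygen as well as to C1. The alkyne `[CH:3]#[C:4]COC` is terminal: C3 carries one hydrogen, and C4 carries the methoxymethyl group, whose methylene carbon stands between C4 and the ether oxygen. On the right stands one molecule, `COC[C:4]1=[CH:3][CH2:1][C:8]1=O`, a four-membered ring ketone. Two bonds are new in it: C1-C3 forms, and C8-C4 forms. No bond is gone outright. C1-C8 drops to a single bond, and C4-C3, triple in the alkyne, is the double bond of the ring. Reaction energies are differences between the separate, relaxed molecules of the two sides; all energies are electronic energies in the gas phase; only the level of the energy changes: the geometries are those of B3LYP-D3(BJ)/def2-SVP. This step's reaction energy is -42.4 kcal/mol at B3LYP-D3(BJ)/def2-SVP and -39.3 kcal/mol at ωB97M-V/def2-TZVP: the reaction energy shifts by +3.1 kcal/mol. Among the 76 steps counted for this class, the median shift is +2.2 kcal/mol and eight of ten fall between +0.3 kcal/mol and +3.5 kcal/mol; this step, one of those counted, lies inside that span. On a further step of the class, the class's rule gives its reaction energy at ωB97M-V/def2-TZVP as the one at B3LYP-D3(BJ)/def2-SVP plus 2.2 kcal/mol; the margin is 1.9 kcal/mol (how far the span above reaches from its median); the margin is on the shift between the two levels alone, not on how accurate either level is. For this step the rule yields -42.4 kcal/mol plus 2.2 kcal/mol, that is -40.2 kcal/mol; at ωB97M-V/def2-TZVP the calculation gives -39.3 kcal/mol; 0.9 kcal/mol apart, inside the margin.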